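The cyclopropane ring of `O=[c:2]1c(-n2cccn2)n[c:1]([Cl:9])[c:10](-[c:13]2[c:5]([F:6])cc(F)c[c:7]2[F:4])[n:12]1[CH2:3][CH:11]1CC1` (molecule A) is attached through the methylene carbon C3 to N12 of a pyrazinone ring. Around that six-membered ring lie the carbonyl carbon C2 and, on the next carbon, a pyrazole ring attached through one of its nitrogens. C10 of the same ring leads across the bond C10-C13 to a fluorinated phenyl ring, which carries a further fluorine on the carbon opposite C13. The trifluoromethoxy group of `Fc1cc[c:14]([F:18])[c:15](-[c:20]2[c:16](Cl)nc[n:19]2-[c:17]2ccc(OC(F)(F)F)cc2)[c:21]1F` (molecule B) sits at the far end of a phenyl ring, whose carbon C17 is bonded to N19 of an imidazole ring. C20 of that ring leads across the bond C15-C20 to a second phenyl ring, which holds a further fluorine on the carbon beside C21. In both drawings the moving bond joins a fluorinated phenyl ring to a nitrogen-containing ring, and substituents flank that bond on all four neighbouring ring positions. No bond forms or breaks in either motion, and start and end are drawn alike. Each shows a biaryl-type turn through the plane. The two drawings part at the ring facing the fluorinated phenyl group, which has six members in molecule A and five in molecule B. Behind both energies and geometries stands the neural network potential OrbMol v2. Next to the axis of molecule A, C1 bears a chlorine, N12 bears a methylene carbon, C7 bears a fluorine and C5 bears a fluorine. In the flat form of molecule A C1 lines up with C5, and N12 with C7. Numbers mean gas-phase electronic energy, measured from the starting form. The path of this turn crosses a saddle point 34.3 kcal/mol above the start for molecule A. A single starting conformer stands behind each barrier. The angle between the two ring planes of molecule A goes from about 80° before the turn to 5° in the transition structure and to about 80° after the turn. The torsion angle C1-C10-C13-C7 of molecule A is 169° at the transition state. At the saddle point, where C1 of molecule A meets C5, Cl9···F6 is down to 2.64 Å. On the edge where N12 of molecule A faces C7, the closest contact at the transition state is H3···F4 at 2.19 Å. The angle C1-C10-C13 of molecule A goes from 123° before the turn to 129° at the saddle and to 122° after the turn. The group joined through N12-C3 of molecule A turns as well. At the transition state the torsion C2-N12-C3-C11 of molecule A comes to 148°. End minus start of molecule A is 0.1 kcal/mol, too little to call one the lower. The potential was fitted to ωB97M-V/def2-TZVPD. Next to the axis of molecule B, C21 bears a fluorine, C14 bears a fluorine, N19 bears an aryl ring and C16 bears a chlorine. In the flat form of molecule B C14 lines up with N19, and C21 with C16. The imidazole ring and its fluorinated partner pass each other by a climb of 21.5 kcal/mol to the saddle point for molecule B. Before the turn the twist about C15-C20 of molecule B is about 60°, at the saddle point 6°, after the turn about 60°. At the saddle point, where C14 of molecule B meets N19, F18···C17 is down to 2.46 Å. A turn about N19-C17 of molecule B comes with the motion. End minus start of molecule B comes to 0.1 kcal/mol, and the two count as level. A single transition state was located per molecule, and more may exist. The two turns are now set side by side, each with its own path and its own saddle point. From molecule B to molecule A the barrier goes up by 12.8 kcal/mol. The pyrazole and cyclopropane rings belong to molecule A alone, and the trifluoromethoxy group belongs to molecule B alone. These molecules differ in more than the groups next to the axis.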